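The forecaster thought of a four-membered fragmentation on seeing the structures. I write down what I can read for myself. The reaction is `N[C:3](=O)[CH:7](O)[NH2:9]>>[H]/[N:9]=[CH:7]/O.N[CH:3]=O`. The reactant is `N[C:3](=O)[CH:7](O)[NH2:9]`. The products are `[H]/[N:9]=[CH:7]/O` and `N[CH:3]=O`. C3-H9 forms. N9-H9 breaks. C7-C3 breaks. The reacting atoms are N9, C7, C3 and H9.

Now the reasoning of the forecast, kept brief. The forecaster reasoned that four-centre eliminations of this type usually have high barriers. It reasoned that the hydroxyl and amino groups on C7 would stabilise positive charge there. It thought that the departing carbamoyl fragment could carry some negative character at C3. The forecaster concluded that these two features should bring the barrier a little below that of comparable unassisted fragmentations. For the geometry, the forecaster expected C7-C3 to be strongly stretched from a normal single bond. H9 was expected to be partly transferred, and it should sit closer to nitrogen than symmetric sharing would give. The forecaster judged the transition state to be late, since it pictured the heavy-atom bond as mostly broken and the hydrogen in flight. It also argued that products above the reactant in energy should push the transition state to the late side.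

That is the forecast. I turn to the calculation.

The RGD1 data set gives the saddle point and the energies: electronic energies at B3LYP-D3/TZVP in the gas phase, each side as the set optimised it, each molecule on its own. Ours, on the set's geometries, are the bond orders (Wiberg, IAO basis) and the IAO charges, at B3LYP-D3(BJ)/def2-SVP. The set assigned the saddle point to this reaction with a trained classifier, and it reports no path followed from it at a DFT level.

I take the geometry before anything else. At the saddle point the reacting atoms form a ring of four atoms. The carbon-carbon bond is where I look. The optimised structure has C7-C3 at 2.30 Å at the transition state. On that distance: the forecast of 2.15 Å for C7-C3 was 0.15 Å too short, which counts as a hit. Next the hydrogen. I find N9-H9 at 1.30 Å. The forecast of 1.25 Å for N9-H9 was 0.05 Å too short, which counts as a hit. The new bond to carbon completes the ring, with C3-H9 at 1.55 Å.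

Now the bond orders. I note C7-C3 with a bond order of 0.21 and N9-H9 with a bond order of 0.36. The bond between C7 and N9 is the fourth one, and the calculation gives C7-N9 with a bond order of 1.20.

How far has each bond come? For the two breaking bonds: C7-C3 has made 77% of its change in bond order, and N9-H9 has made 59% of its change in bond order. For the forming one: C3-H9 has made 27% of its change in bond order. I commit to the average: on average the three forming and breaking bonds stand at 54% of their change in bond order. As for where the saddle point stands between the two sides, the blind forecast that the transition state would be late does not hold: the transition state is central.

Only the energies are left. The two sides differ by a reaction energy of 19.5 kcal/mol. For the way back I note a reverse barrier of 77.6 kcal/mol above the separate products. The forward climb comes out as a barrier of 97.1 kcal/mol above the reactant. Set against this number, the blind forecast of 68.0 kcal/mol for the barrier was 29.1 kcal/mol too low.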